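Bonds first, and I want the step in front of me: `C[C@H]1C[C:5](=[O:6])[C@@H]2O[C@H]1OC2(C)C.[FeH2:1]<-1<-2(<-[NH:4](CC[P:3]2(c2ccccc2)c2ccccc2)CC[P:9]1(c1ccccc1)c1ccccc1)<-[C-]#[O+]>>C[C@H]1C[C@@H:5]([O-:6])[C@@H]2O[C@H]1OC2(C)C.[FeH+:1]<-1<-2(<-[C-]#[O+])<-[P:9](c3ccccc3)(CC[NH:4]2CC[P:3]1(c1ccccc1)c1ccccc1)c1ccccc1`
In the drawing C5-H1a forms, and Fe1-H1a breaks. A neural network potential named OrbMol v2 gave the structures and energies. I name the event before I go through the atoms. What happens here is the shift of a hydride from a pincer complex of iron to a carbonyl group, as far as the ion pair. Now I turn to the metal. The ligands of Fe1 at the start include carbon monoxide and an amine pincer with two diphenylphosphino arms. I also find H1a and H1b on Fe1, and H4 on N4. Ethylene chains join N4 to P3 and to P9.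

Then I read the partner. It is a ketone: C5 carries O6. C5 sits in a bridged ring system with an acetal carbon between two ring oxygens. A methyl group hangs on one ring carbon, and a pair of methyl groups on another. In the drawing, H1a is the atom that changes partners. H1b stays on Fe1, H4 stays on N4, and O6 stays on C5. At the end, the drawing puts a negative charge on O6 and a positive charge on Fe1.

The drawing leaves me with questions. What spin do I carry through the step? How far has H1a travelled at the transition state? Has O6 found H4 by then? Does H1a keep any contact with Fe1 at the end? Where does the final form lie against the start?

I take the points in order. The complex was taken as a singlet throughout. At the start the two drawn molecules form a single complex. Bond lengths at the start and the end are left out, as too few were checked.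

Now I look at the moving hydrogen. C5-H1a measures 1.62 Å at the saddle, and at the saddle point Fe1-H1a measures 1.64 Å. I look next at the oxygen and its neighbours. At the transition state O6···H4 comes to 1.75 Å, and at the transition state N4-H4 is 1.04 Å. At the transition state O6-C5 comes to 1.25 Å. The rest of the metal's shell comes after that. Fe1-H1b is 1.53 Å at the transition state, and at the transition state Fe1-P3 comes to 2.20 Å. Fe1-P9 is 2.20 Å in the transition state.

I move on to the final form. The step ends at an ion pair, in which O6 is held by H4 on N4. At the end H1a still bridges to Fe1, though the drawing shows no bond.

The energies remain. OrbMol v2 was fitted to ωB97M-V/def2-TZVPD, and a small network taught at this level on similar steps corrected the electronic energies. I have the geometry in hand, and I take the energies one at a time. Barriers count from the starting form, in gas-phase electronic energy. I read a climb of 5.9 kcal/mol to the saddle point. The start is one located arrangement of the partners, in one conformer, which need not be the lowest. Counted from the start, the final form is 2.8 kcal/mol higher, and the final form faces a return barrier of 3.1 kcal/mol. Zero-point energy is missing from the electronic energies, and a hydrogen moves in this step.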